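Two amino groups sit on neighbouring carbons of the five-membered ring in `N[c:8]1[cH:5][cH:6][nH][c:1]1N>>N[C:8]1=[CH:5][CH:6]2N[C:1]12N`. This step is classed by the bonds that change in it: a carbon-carbon bond forms, an aromatic carbon-carbon bond becomes a double bond, two aromatic carbon-carbon bonds become single bonds and two aromatic carbon-nitrogen bonds become single bonds; the other members are steps that start from one molecule, taken from two public data sets and computed anew, that share this pattern. In the steps of one class the same bonds change and the same ones share an atom; the members have at most 9 non-hydrogen atoms. The reactant is a diaminopyrrole whose ring nitrogen carries a hydrogen. C1 bears one amino group and stands between that nitrogen and C8. C8 bears the other amino group and is bonded to C5. C5 and C6 bear one hydrogen each, and C6 is bonded to the nitrogen. No bond joins C1 and C6 in the reactant, though the nitrogen links them. Across the ring, C1-C6 forms. C1-C8 drops to a single bond, C6-C5 drops to a single bond, and C8-C5 rises to a double bond. The product has a four-membered carbon ring with one double bond, fused along the new bond to a three-membered ring that holds the nitrogen. C1 now bears no hydrogen and has four neighbours: the amino group, the nitrogen, C8 and C6. C6 is now a saturated carbon bearing one hydrogen, and the double bond has the amino group at its C8 end and a hydrogen at its C5 end. Geometries from B3LYP-D3(BJ)/def2-SVP; on them electronic energies in the gas phase, barriers from the minimum at the reactant end of the path. This step's barrier reads 94.9 kcal/mol at B3LYP-D3(BJ)/def2-SVP and 93.1 kcal/mol at ωB97M-V/def2-TZVP, a move by -1.8 kcal/mol. The class's own record, 60 steps computed alike: a median move of -2.7 kcal/mol, eight of ten from -3.5 kcal/mol to -1.8 kcal/mol: this step lies at the upper edge of that span. Add the class's median to a barrier at B3LYP-D3(BJ)/def2-SVP: in eight of ten or more of these steps the sum lay within 0.9 kcal/mol of the barrier at ωB97M-V/def2-TZVP; on a next step of the class allow for as much. If nothing is added, this step's barrier at B3LYP-D3(BJ)/def2-SVP is 1.8 kcal/mol off the one at ωB97M-V/def2-TZVP; once the median is added the distance is 0.9 kcal/mol (the sum: 92.2 kcal/mol): within the allowance. This step is itself among the 60 steps counted.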